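`O=[N+]([O-])c1cccc(-[c:8]2[n:4][n:9][n:3](-c3ccccc3)[n:7]2)c1`

The question: which bonds change when this ring loses dinitrogen, and what barrier does the step carry? With a phenyl group on N3 and a phenyl ring bearing a meta nitro group on C8, the reaction as drawn is `O=[N+]([O-])c1cccc(-[c:8]2[n:4][n:9][n:3](-c3ccccc3)[n:7]2)c1>>O=[N+]([O-])c1cccc([C:8]#[N+:7][N-:3]c2ccccc2)c1.[N:4]#[N:9]`. As drawn, from left to right, this step is a loss of dinitrogen from a 2-substituted tetrazole to a nitrile imine. The ring of the reactant has five atoms, one carbon and four nitrogens. C8 is the ring carbon; it is bonded to a carbon of the nitrophenyl group and, in the ring, to N4 and N7. N3 is bonded to a carbon of the phenyl group and, in the ring, to N9 and N7. N7 stands between C8 and N3. N4 and N9 are neighbours and carry no substituent. No atom of this ring bears a formal charge as drawn. Two bonds break: C8-N4 and N3-N9. These two cuts free N4 and N9 as `[N:4]#[N:9]`, drawn with a triple bond between the two atoms. The remainder, `O=[N+]([O-])c1cccc([C:8]#[N+:7][N-:3]c2ccccc2)c1`, is an open chain of C8, N7 and N3 with an aryl group at each end. Its C8-N7 link is drawn as a triple bond. N7 bears a formal positive charge and N3 a formal negative charge. The level is B3LYP-D3(BJ)/def2-SVP throughout, and the kind of energy is electronic; every structure stays as optimised in the gas phase; a solvent model changes the energy alone; barriers are heights above the reactant at its lowest located minimum. The barrier of this step is 40.9 kcal/mol in a conductor-like polarizable continuum model of acetonitrile, 41.9 kcal/mol in the SMD (solvation model based on density) continuum model of acetonitrile, a shift of +1.0 kcal/mol with the change of model. Taking the 274 counted steps of the class together, the median of the shifts is +1.1 kcal/mol, and +0.7 kcal/mol to +1.3 kcal/mol is the span of eight in ten; this step is one of the counted; it lies within that span. Should a further step of the class come up, to get the barrier in the SMD model of acetonitrile, add 1.1 kcal/mol to the one in the conductor-like model of acetonitrile; the margin on that is 0.4 kcal/mol, the span's greatest distance from the median; no error of a continuum model is in that margin, only the spread of the shift. Taking this step as the case, 40.9 kcal/mol plus 1.1 kcal/mol is 42.0 kcal/mol, and the calculation in the SMD model of acetonitrile has 41.9 kcal/mol, so that 0.1 kcal/mol lies between the two, inside the margin; without the 1.1 kcal/mol of the rule the gap is 1.0 kcal/mol.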